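For `C=CCOc1ccc(-c2ncco2)cc1`, which shape of the six-atom ring at the transition state, chair or boat, comes with the lower barrier, and what sets the two transition states apart?

The answer starts from the reaction as drawn with labels, `c1coc(-[c:9]2[cH:5][cH:4][c:7]([O:6][CH2:13][CH:10]=[CH2:8])[cH:2][cH:12]2)n1>>c1coc([C:9]2=[CH:5][C@@H:4]([CH2:8][CH:10]=[CH2:13])[C:7](=[O:6])[CH:2]=[CH:12]2)n1`. In the reactant, the six-carbon ring carries O6 on C7 and an oxazole ring on C9, and these two carbons stand opposite each other. O6 holds an allyl chain through C13, and the terminal carbon of that chain is C8. C4 is a ring carbon next to C7 and bears one hydrogen. C4-C8 forms and O6-C13 breaks. C7-O6 rises to a double bond, C13-C10 rises to a double bond, and C10-C8 drops to a single bond. The atoms C4, C7, O6, C13, C10 and C8 make up the ring of the transition state, and C4-C5 and C5-C9 lie outside it. C4-C5 drops to a single bond and C5-C9 rises to a double bond. The drawn product, `[CH2:13]=[CH:10][CH2:8][C@@H:4]1[CH:5]=[C:9](c2ncco2)[CH:12]=[CH:2][C:7]1=[O:6]`, has C7 as a ketone carbon, and C4 carries the allyl chain through C8.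

Both paths make and break these same bonds, and they differ by name alone: in the chair path the six ring atoms lie roughly as in the chair form of cyclohexane, in the boat path roughly as in its boat form. Three questions stay open. How long are the two changing bonds at each saddle point, how far has each come, and how high is each barrier?

For the progress of each bond, by bond order is meant the Wiberg bond order in the IAO basis, at B3LYP-D3(BJ)/def2-SVP. The optimised saddle point of the chair path has 2.22 Å for C4-C8 and 2.15 Å for O6-C13 at the chair transition state. There, C4-C8 has made 38% of its change in bond order, and O6-C13 has made 71% of its change in bond order. The saddle point of the boat path has 2.28 Å for C4-C8 and 2.25 Å for O6-C13 at the boat transition state. There, C4-C8 has made 35% of its change in bond order, and O6-C13 has made 76% of its change in bond order.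

Now to the barriers, where here the level is ωB97M-V/def2-TZVP//B3LYP-D3(BJ)/def2-SVP in the gas phase, energies are told in electronic energy and a barrier is measured from the reactant at its lowest located minimum, save where something else is named. Set side by side in the calculation, from the chair path to the boat path the barrier in electronic energy above the reactant at its lowest located minimum at ωB97M-V/def2-TZVP//B3LYP-D3(BJ)/def2-SVP in the gas phase goes up by 4.8 kcal/mol, from 40.6 kcal/mol to 45.4 kcal/mol. On that gap, the chair path is favoured over the boat path, of the paths computed. For the overall change to the shared product, the reaction energy in electronic energy between the reactant and the product, each at its lowest located minimum at ωB97M-V/def2-TZVP//B3LYP-D3(BJ)/def2-SVP in the gas phase on the chair path, 9.6 kcal/mol, and that on the boat path, 9.6 kcal/mol, are about the same.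

What sets the two saddle points apart? Where does each stand on its path? The transition state is central in both paths. Which changing bond has come further on each path? O6-C13 is further along than C4-C8 at the chair transition state, and at the boat transition state, O6-C13 is further along than C4-C8. How do the breaking bonds compare? O6-C13 at the boat transition state, 2.25 Å, is longer than that bond at the chair transition state, 2.15 Å. And the forming bond, by its progress? The share of its change in bond order that C4-C8 has made at the chair transition state, 38%, and that at the boat transition state, 35%, are about the same.

The method used for the geometries gives its own pair of barriers: the barrier in electronic energy above the reactant at its lowest located minimum at B3LYP-D3(BJ)/def2-SVP in the gas phase on the chair path, 34.6 kcal/mol, is lower than that on the boat path, 38.2 kcal/mol.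

Last comes the forming bond by its length: C4-C8 at the chair transition state, 2.22 Å, is shorter than that bond at the boat transition state, 2.28 Å. How does the barrier go with the C4-C8 distance at the transition state?

In this pair the lower barrier in electronic energy above the reactant at its lowest located minimum at ωB97M-V/def2-TZVP//B3LYP-D3(BJ)/def2-SVP in the gas phase goes with the shorter C4-C8 distance at the transition state.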